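Let us start with the bonds. In `O=[C:5]1[O:2][CH2:6][CH:4]1O` C4-C5 breaks and C6-O2 breaks. Those are the two ring bonds that face each other across the lactone as drawn. The two bonds in between stay: C4-C6 rises to a double bond, and C5-O2 rises to a double bond. What leaves the board on the right is the enol `[CH2:6]=[CH:4]O` and carbon dioxide, `O=[C:5]=[O:2]`. The hydroxyl group on C4 is carried along untouched, and so is the carbonyl oxygen on C5.

At the saddle point the reacting atoms C4, C5, O2 and C6 form a ring of four atoms. Every atom that takes part in the step sits in that ring, and nothing from outside comes in to help.

Now we need an energy, and we have to say how we count. Our convention is this: barriers are counted from the minimum at the reactant end of the path; unless something else is named they are given in electronic energy, in the gas phase, at B3LYP-D3(BJ)/def2-SVP. The saddle point and the minima on both sides of it were optimised there, and every other level we write down is a single point on those structures.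

How high is the climb at the geometry's own level, and where does the path end? For the climb the calculation finds a 38.4 kcal/mol barrier in electronic energy above the minimum at the reactant end of the path at B3LYP-D3(BJ)/def2-SVP in the gas phase. For the other end of the path it comes out with a reaction energy in electronic energy between the minima at the two ends of the path at B3LYP-D3(BJ)/def2-SVP in the gas phase that comes to -21.8 kcal/mol.

What does the number become when we keep the structures and change the level? We take the levels one by one, beginning with the one whose name stands nearest to the geometry's own. Here we get a 39.0 kcal/mol barrier in electronic energy above the minimum at the reactant end of the path at B3LYP/def2-SVP//B3LYP-D3(BJ)/def2-SVP in the gas phase. Set against our starting point, in electronic energy in the gas phase, the change from B3LYP-D3(BJ)/def2-SVP to B3LYP/def2-SVP//B3LYP-D3(BJ)/def2-SVP moves the barrier, counted from the minimum at the reactant end of the path, by 0.7 kcal/mol, which counts as about the same.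

Next we write up the two levels with the triple-zeta basis set. The first of them yields a 43.9 kcal/mol barrier in electronic energy above the minimum at the reactant end of the path at M06-2X/def2-TZVP//B3LYP-D3(BJ)/def2-SVP in the gas phase. Against the geometry's own level, in electronic energy in the gas phase, the change from B3LYP-D3(BJ)/def2-SVP to M06-2X/def2-TZVP//B3LYP-D3(BJ)/def2-SVP raises the barrier, counted from the minimum at the reactant end of the path, by 5.5 kcal/mol. Its companion number for the whole step is a reaction energy in electronic energy between the minima at the two ends of the path at M06-2X/def2-TZVP//B3LYP-D3(BJ)/def2-SVP in the gas phase that comes to -19.8 kcal/mol.

One column is still empty on the board. There the single points return a 42.5 kcal/mol barrier in electronic energy above the minimum at the reactant end of the path at ωB97M-V/def2-TZVP//B3LYP-D3(BJ)/def2-SVP in the gas phase. For the whole step we note a reaction energy in electronic energy between the minima at the two ends of the path at ωB97M-V/def2-TZVP//B3LYP-D3(BJ)/def2-SVP in the gas phase that comes to -19.0 kcal/mol. And for the comparison with where we began, in electronic energy in the gas phase, the change from B3LYP-D3(BJ)/def2-SVP to ωB97M-V/def2-TZVP//B3LYP-D3(BJ)/def2-SVP raises the barrier, counted from the minimum at the reactant end of the path, by 4.2 kcal/mol.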